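`COC(OC)[C:9]1=[C:5](C#N)[C@@H:2]2O[C@H:8]1[CH:6]=[CH:3]2`

You will find two groups in this drawing, and both stand right beside the reacting atoms: a cyano group on C5, next to C2, and a dimethoxymethyl group on C9, next to C8. Here is the step as drawn: `COC(OC)[C:9]1=[C:5](C#N)[C@@H:2]2O[C@H:8]1[CH:6]=[CH:3]2>>COC(OC)[c:9]1[c:5](C#N)[cH:2]o[cH:8]1.[CH:3]#[CH:6]`. As drawn, from left to right, this step is a retro-Diels-Alder loss of an alkyne from a 7-oxanorbornadiene to a furan.

What do you have on the left? One molecule: a six-membered carbon ring with a single oxygen atom bridging across it. The bridge spans C2 and C8, and the reactant carries its two double bonds at C5-C9 and C6-C3. And on the right? Two molecules: the furan `COC(OC)c1cocc1C#N`, a five-membered ring, and ethyne `C#C`.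

Which bonds are gone? C2-C3 breaks and C8-C6 breaks. Those two bonds tie C3 and C6 to the rest of the reactant, and with both of them gone this pair of carbons leaves as ethyne. Which bonds are new? No bond joins two atoms that stood apart in the reactant; what you see instead is a change of drawn order. C6-C3 rises to a triple bond. C2-C5 rises to a double bond, C9-C8 rises to a double bond, and C5-C9 drops to a single bond.

What sits at the four reacting atoms themselves? C2, C3, C6 and C8 each carry one hydrogen, and on C3 and C6 that hydrogen is the only substituent.

Everything here is at B3LYP-D3(BJ)/def2-SVP in the gas phase, the geometries and harmonic frequencies too; for both reaction energies the reactant side's energy is taken off the product side's: a difference between the separate, relaxed molecules of the two sides; throughout this class one molecule becomes two. For this step the calculation gives a reaction energy of 18.2 kcal/mol in electronic energy and of 14.1 kcal/mol with zero-point energy: its correction is -4.1 kcal/mol. The correction is a change in zero-point energy, the energy that every vibration keeps even at absolute zero: two molecules made from one have fewer vibrations together than the one had. Class aside, over 8,144 computed steps in which one molecule becomes two, none larger than 24 non-hydrogen atoms, the corrections have their median at -3.8 kcal/mol; -5.0 kcal/mol to -2.4 kcal/mol holds four in five; so a step of no known class is estimated by its electronic reaction energy less 3.8 kcal/mol, with 1.4 kcal/mol as the margin. In this one class 242 steps are counted: median correction -3.8 kcal/mol, four fifths of them between -4.4 kcal/mol and -3.0 kcal/mol; this step's own correction lies inside that range. For a further step of the class: take 3.8 kcal/mol off its electronic reaction energy to obtain the one with zero-point energy; margin 0.8 kcal/mol, as far as that range reaches from the median; both margins are on the correction between the two kinds of energy, neither on the level's own error. On this step, by the count of molecules alone, 18.2 kcal/mol less 3.8 kcal/mol gives 14.4 kcal/mol, 0.3 kcal/mol from the computed 14.1 kcal/mol: inside the count's margin of 1.4 kcal/mol. The class's rule on this step: 18.2 kcal/mol less 3.8 kcal/mol gives 14.4 kcal/mol, 0.3 kcal/mol from the computed 14.1 kcal/mol, inside the class's margin of 0.8 kcal/mol; here the two rules come equally near.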